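The (methoxycarbonyl)methyl member: `C[CH2:6][OH:1].COC(=O)C[C@H](C)[CH:7]=[O:4]>>C[CH:6]=[O:1].COC(=O)C[C@H](C)[CH2:7][OH:4]`. The ethoxy member: `C[CH2:6][OH:1].CCO[C@@H](C)[CH:7]=[O:4]>>C[CH:6]=[O:1].CCO[C@@H](C)[CH2:7][OH:4]`.

The pair shown is made of two reactions of a single class: from left to right as drawn, an uncatalysed transfer of two hydrogens from an alcohol to a carbonyl group each time.

Both members share one partner and one set of bond changes: ethanol stands on the left-hand side of each, with O1 and H6 on C6 and H1 on O1, and acetaldehyde stands on the right-hand side. The other molecule on the left-hand side is an aldehyde, with C7 as its carbonyl carbon and O4 as its carbonyl oxygen; the other molecule on the right-hand side is a primary alcohol, with C7 and O4 in its hydroxymethyl end. The right-hand side has two bonds that the left-hand side lacks, H6-C7 and H1-O4. Two bonds of the left-hand side are gone, H6-C6 and O1-H1. C6-O1 rises to a double bond, and C7-O4 drops to a single bond. The group that is changed stands on the carbon bonded to C7. In the (methoxycarbonyl)methyl member it is attached through its methylene carbon and ends in the ester group; in the ethoxy member it is attached through its oxygen. On both sides of each member the group stands on that carbon, next to C7, and on no atom whose bonds change; ethanol and acetaldehyde carry no such group.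

A difference of 1.0 kcal/mol or less is too close to call; above that, the lower reaction energy is the more negative or less positive one; for both members the reaction energy is taken between the separate, relaxed molecules of the two sides, right-hand side less left-hand side; neither the kind of energy nor the medium changes: each number is an electronic reaction energy in the gas phase; the four numbers rest on the structures optimised at B3LYP-D3(BJ)/def2-SVP.

At B3LYP/def2-SVP the (methoxycarbonyl)methyl member shows a reaction energy of -2.2 kcal/mol, the ethoxy member one of -4.3 kcal/mol: a difference of 2.1 kcal/mol, and the ethoxy member lies lower.

For the reaction energy at B3LYP-D3(BJ)/def2-SVP the calculation returns -3.4 kcal/mol for the (methoxycarbonyl)methyl member and -4.7 kcal/mol for the ethoxy member, so that the ethoxy member lies 1.3 kcal/mol lower.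

The ethoxy member's reaction energy less the (methoxycarbonyl)methyl member's equals the energy of an exchange on paper, in which the ethoxy member's reaction runs forwards and the (methoxycarbonyl)methyl member's backwards.

As the level changes, the (methoxycarbonyl)methyl member's reaction energy shifts by -1.2 kcal/mol, the ethoxy member's by -0.4 kcal/mol; that takes the difference from -2.1 kcal/mol to -1.3 kcal/mol: a change of 0.8 kcal/mol.

From 225 reactions of this class 249 pairs were formed and counted: signs aside, the median is 0.6 kcal/mol for a reaction energy's shift and 0.2 kcal/mol for a difference's change, and 0.4 kcal/mol bounds the change in eight pairs out of ten; a lower member is named at B3LYP/def2-SVP in 162 pairs; at B3LYP-D3(BJ)/def2-SVP that member stays lower in 152, gives way in none, and the call is too close in 10; this pair was itself counted.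

For a pair of the class that was not counted, the difference at B3LYP/def2-SVP serves as the estimate at B3LYP-D3(BJ)/def2-SVP, to within 0.4 kcal/mol eight times out of ten; of the 162 ranked pairs the ranking survives in 152; for a single reaction energy the median shift is 0.6 kcal/mol, two times the difference's 0.2 kcal/mol or more; the counts compare one setting with the other and give no verdict on either level.

This pair's own difference changes by 0.8 kcal/mol between the two settings, outside the rule's 0.4 kcal/mol; and the ethoxy member keeps the lower reaction energy from B3LYP/def2-SVP to B3LYP-D3(BJ)/def2-SVP.

How often such an estimate holds was counted on some computed cases of the class; for further cases it may hold less often.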